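`CCC(=O)[C:3]#[N+:6][S-:4].FC(F)(F)[N:9]=[CH2:1]`

Notes to self on this step, for when I come back to it. Two bonds have to be made, C3-C1 and S4-N9, in `CCC(=O)[C:3]#[N+:6][S-:4].FC(F)(F)[N:9]=[CH2:1]>>CCC(=O)[C:3]1=[N:6][S:4][N:9](C(F)(F)F)[CH2:1]1`. The drawing breaks none outright. C3-N6 is triple on the left and double on the right, and C1-N9 drops to a single bond.

As drawn, from left to right, this step is a 1,3-dipolar cycloaddition of a nitrile sulfide to an imine. This way round is one of two ways in which these two partners could add; calculation alone does not settle which way such partners take in an experiment.

Reading the left side atom by atom. In `CCC(=O)[C:3]#[N+:6][S-:4]` an ethyl group leads to a carbonyl carbon, and that carbon is bonded to C3. C3 is triple-bonded to N6, and N6 is bonded to the terminal atom S4. N6 carries the formal plus charge and S4 carries the formal minus charge. In `[CH2:1]=[N:9]C(F)(F)F` the trifluoromethyl group sits on N9, and C1 is the methylene end of the double bond to N9. So C3, at one end of the unit C3, N6, S4, is to meet C1, and S4, at the other end of that unit, is to meet N9.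

Now the right side. In `CCC(=O)[C:3]1=[N:6][S:4][N:9](C(F)(F)F)[CH2:1]1` the drawn ring has five members and the formal charges are gone. Going round it: C3, N6, S4, N9, C1, and back to C3. S4 stands between the two nitrogens, the carbonyl group stays on C3, and the trifluoromethyl group stays on N9. C1 is now a ring methylene.

The drawing leaves open the place of the transition state, its height and the energy of the whole step. For these notes, the setting, unless another is named: electronic energy, B3LYP-D3(BJ)/def2-SVP, the gas phase, with a barrier measured from the complex of the two partners. Also, the bond orders are of Wiberg's kind, in the IAO basis and the charges are IAO charges.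

Now watch C3-C1 and S4-N9 along the path. 2% of the way along the stretch of the path in which the bonds change, the electronic energy at B3LYP-D3(BJ)/def2-SVP in the gas phase lies 6.3 kcal/mol above the complex of the two partners; C3-C1 measures 2.59 Å (bond order 0.06), S4-N9 measures 3.10 Å (0.04).

Where does the transition state lie? The transition state is reached at 36% of the stretch of the path in which the bonds change.

What do C3-C1 and S4-N9 look like right there? 36% of the way along the stretch of the path in which the bonds change, the electronic energy at B3LYP-D3(BJ)/def2-SVP in the gas phase lies 11.5 kcal/mol above the complex of the two partners; C3-C1 measures 2.05 Å (bond order 0.36), S4-N9 measures 2.77 Å (0.21).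

How high is the climb to that saddle point? The calculation gives a barrier that comes to 11.5 kcal/mol in electronic energy above the complex of the two partners at B3LYP-D3(BJ)/def2-SVP in the gas phase. Next to it stands a barrier that comes to 13.5 kcal/mol in electronic energy above the complex of the two partners at ωB97M-V/def2-TZVP//B3LYP-D3(BJ)/def2-SVP in the gas phase.

How far along are the two forming bonds there, counted in bond order? At the transition state the two forming bonds stand, on average, at 30% of their change in bond order; under 40% counts as early and over 60% as late, so it is early; the per cent of the stretch measures something else, the place on the way. The path runs in one stage.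

Then look again at C3-C1 and S4-N9. 97% of the way along the stretch of the path in which the bonds change, the electronic energy at B3LYP-D3(BJ)/def2-SVP in the gas phase lies 20.8 kcal/mol below the complex of the two partners; C3-C1 measures 1.53 Å (bond order 0.97), S4-N9 measures 1.99 Å (0.80).

The point at 97% of that stretch is not the path's end: its energy stands 7.3 kcal/mol above the minimum at the product end of the path. For the step as drawn, the calculation gives a reaction energy that comes to -28.1 kcal/mol in electronic energy between the minima at the two ends of the path at B3LYP-D3(BJ)/def2-SVP in the gas phase. On the same geometries the more reliable ωB97M-V/def2-TZVP gives this step a reaction energy of -41.0 kcal/mol.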